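Two molecules stand on the left of this step. In `Cl[C:2]([CH:5]=[C:9]=[O:8])=[O:10]`, chlorine and O10 sit on C2, and C5 joins C2 to C9, which carries O8. In `Fc1ccc([CH:1]=[O:6])cc1`, C1 carries O6 and a fluorophenyl ring. Both meet in `Fc1ccc([C@H:1]2[O:10][C:2](Cl)=[CH:5][C:9](=[O:8])[O:6]2)cc1`, where C1, O10, C2, C5, C9 and O6 make up a six-membered ring. Two bonds form, O10-C1 and C9-O6. C2-C5 rises to a double bond, while O10-C2, C5-C9 and C1-O6 each drop to a single bond.

The step drawn here, read from left to right, is a [4+2] cycloaddition of an alpha-oxoketene with a carbonyl compound to a 1,3-dioxin-4-one.

The forecaster reasoned that O6 would attack C9 and that O10 would close onto C1. The forecaster argued that a lone pair on O10 and an empty orbital at C9, both in the plane, would spare the addition an orbital-phase penalty and would keep the barrier low, but it was mistaken in thinking such a penalty usual, since a thermal cycloaddition of this kind is already symmetry-allowed. It reasoned that chlorine on C2 would make C9 more electrophilic and that fluorine on the ring would slightly weaken O6 as a nucleophile. The forecaster judged that trading the cumulated ketene for a conjugated ester in a six-membered ring should pay strongly, so the reaction should run clearly downhill.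

Energies are given in electronic energy at ωB97M-V/def2-TZVP//B3LYP-D3(BJ)/def2-SVP in the gas phase, unless something else is named, and a barrier is counted from the separated molecules. For the saddle point the calculation finds a barrier in electronic energy above the separated molecules at ωB97M-V/def2-TZVP//B3LYP-D3(BJ)/def2-SVP in the gas phase that comes to 3.8 kcal/mol. The blind forecast of 11.0 kcal/mol for the barrier in electronic energy above the separated molecules at ωB97M-V/def2-TZVP//B3LYP-D3(BJ)/def2-SVP in the gas phase lies 7.2 kcal/mol over the calculated value.

The same saddle point carries other numbers. Next comes a barrier in electronic energy with zero-point energy above the separated molecules at ωB97M-V/def2-TZVP//B3LYP-D3(BJ)/def2-SVP in the gas phase that comes to 5.8 kcal/mol. The enthalpy of activation is the difference in enthalpy between the saddle point and its starting point, each enthalpy being the electronic energy plus zero-point energy, thermal energy and the pressure-volume term. The calculation then has a barrier in enthalpy above the separated molecules at ωB97M-V/def2-TZVP//B3LYP-D3(BJ)/def2-SVP in the gas phase that comes to 5.2 kcal/mol. Beyond it stands a barrier in free energy (harmonic, 1 atm) above the separated molecules at ωB97M-V/def2-TZVP//B3LYP-D3(BJ)/def2-SVP in the gas phase that comes to 18.6 kcal/mol. Low modes, treated apart, lead to a barrier in free energy (low modes after Grimme, 1 atm) above the separated molecules at ωB97M-V/def2-TZVP//B3LYP-D3(BJ)/def2-SVP in the gas phase that comes to 19.8 kcal/mol. A change of standard state gives a barrier in free energy (harmonic, 1 M) above the separated molecules at ωB97M-V/def2-TZVP//B3LYP-D3(BJ)/def2-SVP in the gas phase that comes to 16.7 kcal/mol and a barrier in free energy (low modes after Grimme, 1 M) above the separated molecules at ωB97M-V/def2-TZVP//B3LYP-D3(BJ)/def2-SVP in the gas phase that comes to 17.9 kcal/mol.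

So far every barrier has started from the separated molecules. The two partners also form a complex at the reactant end of the path, and from that minimum the calculation yields a barrier in electronic energy above the complex of the two partners at ωB97M-V/def2-TZVP//B3LYP-D3(BJ)/def2-SVP in the gas phase that comes to 8.4 kcal/mol. The same zero gives a barrier in free energy (low modes after Grimme, 1 atm) above the complex of the two partners at ωB97M-V/def2-TZVP//B3LYP-D3(BJ)/def2-SVP in the gas phase that comes to 11.9 kcal/mol. How far apart do the two zeros lie? Counted from the complex of the two partners the barrier in electronic energy at B3LYP-D3(BJ)/def2-SVP in the gas phase is 6.0 kcal/mol higher than counted from the separated molecules. The depth of the complex is no sharp number here: in a double-zeta basis close partners borrow each other's basis functions, and that lowers both the complex and the transition state by a few kcal/mol against the separated molecules.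

The step ends with a reaction energy of -17.3 kcal/mol in electronic energy between the separate, relaxed molecules of the two sides at ωB97M-V/def2-TZVP//B3LYP-D3(BJ)/def2-SVP in the gas phase. The blind forecast of -22.0 kcal/mol for the reaction energy in electronic energy between the separate, relaxed molecules of the two sides at ωB97M-V/def2-TZVP//B3LYP-D3(BJ)/def2-SVP in the gas phase lies 4.7 kcal/mol under the calculated value. The path has a reaction energy of -12.7 kcal/mol in electronic energy between the minima at the two ends of the path at ωB97M-V/def2-TZVP//B3LYP-D3(BJ)/def2-SVP in the gas phase. It also has a reaction energy of -9.4 kcal/mol in electronic energy between the minima at the two ends of the path at B3LYP-D3(BJ)/def2-SVP in the gas phase.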